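`C[C:6](=O)[O:3]/[C:1](C)=[CH:8]\[C:9](c1ccco1)=[O:5]`

Start with the drawing. C1 carries a methyl group and the acetoxy oxygen O3, and it is double-bonded to C8, which bears one hydrogen. C9, on the other side of C8, carries the furan ring and the ketone oxygen O5. Among these atoms, the acetyl carbon C6 is bonded to O3 alone. The reaction as drawn is `C[C:6](=O)[O:3]/[C:1](C)=[CH:8]\[C:9](c1ccco1)=[O:5]>>C[C:6](=O)[O:5]/[C:9](c1ccco1)=[CH:8]\[C:1](C)=[O:3]`.

What has to change? O5-C6 forms and O3-C6 breaks, so the acetyl group ends on the other oxygen. C1-O3 rises to a double bond and C9-C8 rises to a double bond. O5-C9 drops to a single bond and C8-C1 drops to a single bond. The furan ring and both methyl groups stay as drawn.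

The step drawn here, read from left to right, is a 1,5-shift of an acyl group between the two oxygens of an enol ester of a 1,3-dicarbonyl compound.

What should the climb cost? The forecaster judged the geometry well set up for the step. It reasoned that the acetyl carbonyl would still have to give up conjugation during the reorganisation of the backbone. It expected no polar assistance either.

Which side should lie lower? The forecaster pictured the furan ring conjugated with the ketone in the reactant and with the new double bond in the product. It reasoned that conjugation of an aryl ring with an alkene would stabilise slightly more than conjugation with a carbonyl. It also expected some donor-acceptor interplay around the acetoxy group. The forecaster concluded that the product would be the favoured side.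

How high is the climb, then? Energies are given in electronic energy at ωB97M-V/def2-TZVP//B3LYP-D3(BJ)/def2-SVP in the gas phase, unless something else is named, and a barrier is counted from the reactant at its lowest located minimum. The calculation arrives at a barrier of 14.3 kcal/mol in electronic energy above the reactant at its lowest located minimum at ωB97M-V/def2-TZVP//B3LYP-D3(BJ)/def2-SVP in the gas phase. The blind forecast of 27.0 kcal/mol for the barrier in electronic energy above the reactant at its lowest located minimum at ωB97M-V/def2-TZVP//B3LYP-D3(BJ)/def2-SVP in the gas phase was 12.7 kcal/mol too high.

Does the starting point of the count matter here? The end of the path itself offers a zero of its own, and the count from there comes to a barrier of 14.3 kcal/mol in electronic energy above the minimum at the reactant end of the path at ωB97M-V/def2-TZVP//B3LYP-D3(BJ)/def2-SVP in the gas phase.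

What do other levels make of the same geometries? With the saddle point and the minima on both sides kept as optimised at B3LYP-D3(BJ)/def2-SVP, the barrier in electronic energy above the reactant at its lowest located minimum in the gas phase comes to 12.5 kcal/mol at B3LYP-D3(BJ)/def2-SVP, 16.0 kcal/mol at M06-2X/6-311+G(d,p), 12.3 kcal/mol at PBE0-D3(BJ)/def2-SVP, 14.7 kcal/mol at ωB97X-D/6-311+G(d,p) and 14.3 kcal/mol at ωB97M-V/def2-TZVP. Each can also be set against the level of the geometries. Going from B3LYP-D3(BJ)/def2-SVP to M06-2X/6-311+G(d,p)//B3LYP-D3(BJ)/def2-SVP, in electronic energy in the gas phase, raises the barrier, counted from the reactant at its lowest located minimum, by 3.6 kcal/mol. Likewise, going from B3LYP-D3(BJ)/def2-SVP to ωB97X-D/6-311+G(d,p)//B3LYP-D3(BJ)/def2-SVP, in electronic energy in the gas phase, raises the barrier, counted from the reactant at its lowest located minimum, by 2.3 kcal/mol. Last, going from B3LYP-D3(BJ)/def2-SVP to PBE0-D3(BJ)/def2-SVP//B3LYP-D3(BJ)/def2-SVP, in electronic energy in the gas phase, moves the barrier, counted from the reactant at its lowest located minimum, by 0.2 kcal/mol, which counts as about the same.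

Where does the step lead? The path ends with a 0.3 kcal/mol reaction energy in electronic energy between the minima at the two ends of the path at ωB97M-V/def2-TZVP//B3LYP-D3(BJ)/def2-SVP in the gas phase. The geometry's own level has a 0.1 kcal/mol reaction energy in electronic energy between the minima at the two ends of the path at B3LYP-D3(BJ)/def2-SVP in the gas phase. The two sides show a 0.3 kcal/mol reaction energy in electronic energy between the separate, relaxed molecules of the two sides at ωB97M-V/def2-TZVP//B3LYP-D3(BJ)/def2-SVP in the gas phase. The blind forecast of -1.5 kcal/mol for the reaction energy in electronic energy between the separate, relaxed molecules of the two sides at ωB97M-V/def2-TZVP//B3LYP-D3(BJ)/def2-SVP in the gas phase was 1.8 kcal/mol too low, which counts as a hit.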